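`C[C:7]1=[CH:2][CH2:1][S:6](=O)(=O)[CH2:3]1`

Two methylene carbons, C1 and C3, flank the sulfur S6, which carries two oxygens, in the reaction as drawn: `C[C:7]1=[CH:2][CH2:1][S:6](=O)(=O)[CH2:3]1>>C[C:7]([CH:2]=[CH2:1])=[CH2:3].O=[S:6]=O`.

As drawn, from left to right, this step is a cheletropic loss of sulfur dioxide from a 3-sulfolene to a diene.

Which molecules stand on the two sides? On the left stands one molecule, the five-membered ring `C[C:7]1=[CH:2][CH2:1][S:6](=O)(=O)[CH2:3]1`. On the right stand two: the open-chain diene `C=CC(=C)C` and sulfur dioxide `O=[S:6]=O`, made up of S6 and its two oxygens.

Which bonds are gone? C1-S6 and C3-S6 break, and with them the ring is open.

Which bonds are new? No pair of atoms that was apart on the left is bonded on the right. The change among the carbons lies in the drawn bond types: C1-C2 rises to a double bond, C7-C3 rises to a double bond, and C2-C7 drops to a single bond.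

What sits beside the two carbons that part from sulfur? C3 has C7 as its neighbour, and C7 bears the methyl group. C1 has C2 as its neighbour, and C2 bears a hydrogen.

Geometries, harmonic frequencies and energies are all computed at B3LYP-D3(BJ)/def2-SVP in the gas phase; both reaction energies are differences between the separate, relaxed molecules of the two sides, product side less reactant side; throughout this class one molecule becomes two; free energies are for ideal gases at 298.15 K, each species at 1 atm. A correction of -16.0 kcal/mol leads from this step's reaction energy of 8.1 kcal/mol in electronic energy to -7.9 kcal/mol in free energy. One molecule ends as two, so vibration has turned into free motion: the entropy term alone comes to -13.7 kcal/mol; zero-point energy and thermal enthalpy make up the other -2.3 kcal/mol of the correction. Class aside, over 8,144 computed steps in which one molecule becomes two, none larger than 24 non-hydrogen atoms, around a median of -15.1 kcal/mol, four in five of the corrections lie from -17.1 kcal/mol to -13.3 kcal/mol; without a class to go by, the estimate is the electronic reaction energy less 15.1 kcal/mol, give or take 2.0 kcal/mol. The margin is too narrow for some kinds of splitting, though, which take off about 18 kcal/mol. The 493 steps counted for this class have their median correction at -16.5 kcal/mol, and four in five of the corrections lie between -17.4 kcal/mol and -15.9 kcal/mol; this step lies inside that range. To estimate the reaction energy in free energy of a further step of this class, take 16.5 kcal/mol off its electronic reaction energy and allow 0.9 kcal/mol, as far as that range reaches from the median; it is the correction's spread that the margin measures: how accurate the reaction energy is at this level is another matter. This step by the coarser rule: -7.0 kcal/mol, against -7.9 kcal/mol from the calculation, a gap of 0.9 kcal/mol, inside that rule's margin of 2.0 kcal/mol. Worked with the class's median, 8.1 kcal/mol less 16.5 kcal/mol comes to -8.4 kcal/mol, 0.5 kcal/mol from the computed -7.9 kcal/mol, inside the class's margin of 0.9 kcal/mol; on this step the class's rule is the closer of the two. A basis as small as def2-SVP describes oxidised sulfur poorly. For steps of this kind the more reliable ωB97M-V/def2-TZVP puts the electronic reaction energy about 9 kcal/mol higher than B3LYP-D3(BJ)/def2-SVP does, which would make it about +17 kcal/mol for this step. In free energy that makes about +1 kcal/mol, too near zero to call uphill or downhill.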